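Which ring of atoms carries the changing bonds in `N[CH2:2]O.C[C:3](=O)[OH:4]>>C[C:3](=O)[C@@H:2](N)O.[OH2:4]`? At the saddle point the reacting atoms C2, C3, O4 and H2 form a ring. What changes in this step is this: a carbon-carbon bond forms, a hydrogen-oxygen bond forms, a carbon-hydrogen bond breaks and a carbon-oxygen bond breaks; the class of this step holds steps that start from two molecules, taken from a public data set and computed anew, that share one pattern of such changes with it. Membership goes by the changing bonds and by which of them share an atom, not by what else the molecules bear; the largest member has 10 non-hydrogen atoms.

What are the two molecules? One is aminomethanol, `N[CH2:2]O`: its single carbon, C2, bears an amino group, a hydroxyl group and two hydrogens, and H2 is the one of these two that reacts. The other is acetic acid, `C[C:3](=O)[OH:4]`: its carboxyl carbon, C3, bears a methyl group and a doubly bonded oxygen, and O4 is the oxygen of its hydroxyl group.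

Which bonds change between these atoms? In the aminomethanol C2-H2 breaks, and in the acid C3-O4 breaks. Between the two molecules C2-C3 forms, and H2-O4 forms in the same step.

What is new in the products? In `C[C:3](=O)[C@@H:2](N)O` C3 is a ketone carbon, and C2 bears an acetyl group in the place of H2, beside its amino group, its hydroxyl group and its other hydrogen. The drawing gives C2 one defined configuration. O4 now bears the former H2 beside its own hydrogen, and this is the water molecule `O`.

In this class two molecules meet at the saddle point; its barriers here are measured from the separated molecules, at B3LYP-D3(BJ)/def2-SVP, on that level's own geometries and harmonic frequencies, each gas ideal at 1 atm, 298.15 K. To the electronic barrier are added the changes in zero-point energy and thermal enthalpy and the entropy term, which is minus the temperature times the change in entropy. For this step the calculation gives 68.5 kcal/mol in electronic energy and 78.4 kcal/mol in free energy: its correction is +9.9 kcal/mol. Two molecules become one unit at the saddle point, so free motion turns into vibration: the entropy term alone comes to +13.2 kcal/mol. Counted over 71 of the class's steps, the correction has a median of +8.2 kcal/mol; the middle four fifths reach from +6.4 kcal/mol to +9.4 kcal/mol; the step told here lies over that range. On a further step of the class add 8.2 kcal/mol to the electronic barrier and keep a margin of 1.8 kcal/mol: that held in at least four of five counted steps. For this step the sum is 76.7 kcal/mol, the computed barrier 78.4 kcal/mol: a gap of 1.7 kcal/mol, inside the margin; the margin is the longer of that range's two sides from the median, so a step beyond the end nearer the median can still lie inside it.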